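What has the forecaster to go on? Only this: `C[C:1](=[CH2:6])[O:9][CH2:5][C:2]#[C:7]c1cc(F)cc(F)c1>>C[C:1]([CH2:6][C:7](c1cc(F)cc(F)c1)=[C:2]=[CH2:5])=[O:9]`. The forecaster thought that one concerted shift through a cyclic transition state would carry the whole change.

Before following that thought, it is worth asking what the drawing itself settles. On the left, C1 carries a methyl group, is double-bonded to the methylene end C6 and is single-bonded to O9. O9 is joined to the methylene carbon C5, C5 is joined to C2, and C2 is triple-bonded to C7, which bears the difluorophenyl ring. On the right, O9 is a carbonyl oxygen on C1, C6 is joined to C7, and C7, C2 and C5 form the allene. So C6-C7 forms and O9-C5 breaks. C1-O9 rises to a double bond, C5-C2 rises to a double bond, C2-C7 drops to a double bond, and C6-C1 drops to a single bond. The step drawn here, read from left to right, is a propargyl Claisen-type [3,3]-sigmatropic rearrangement to an allene.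

The forecaster reasoned that the electron-poor difluorophenyl group would make C7 more willing to accept the new bond from C6, a premise that is probably mistaken, since an electron-poor ring tends to make the far alkyne carbon, C2, the electrophilic one. On the forecaster's premise, the group should lower the barrier somewhat. The forecaster reasoned that the bending of the alkyne would make the step harder. It guessed a figure for the barrier from these two thoughts. The forecaster expected O9-C5 to be stretched well beyond a normal single bond at the transition state. C6-C7 was expected to be still long there. The forecaster reasoned that the step would release a lot of energy and that breaking and forming would be reasonably balanced. The transition state should then be central.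

What must be known before any length means anything? Whether there is one pass between the two ends. The path runs in one stage. The saddle point carries a single imaginary frequency of 534i cm-1.

Now the bond that is lost. The calculation starts from O9-C5 measuring 1.42 Å at the reactant end of the path and arrives at O9-C5 measuring 1.80 Å at the transition state. The forecast of 1.92 Å for O9-C5 proved 0.12 Å too long, which counts as a hit.

And the new bond? The optimised structure has C6-C7 measuring 2.19 Å. The forecast of 2.20 Å for C6-C7 proved 0.01 Å too long, which counts as a hit. For scale, the path ends with C6-C7 measuring 1.52 Å at the product end of the path.

How much energy is at stake? The level is ωB97M-V/def2-TZVP//B3LYP-D3(BJ)/def2-SVP in the gas phase, the energies are given in electronic energy and a barrier is counted from the reactant at its lowest located minimum, unless something else is named. The overall balance of the step is a reaction energy that comes to -23.9 kcal/mol between the reactant and the product, each at its lowest located minimum, in electronic energy at ωB97M-V/def2-TZVP//B3LYP-D3(BJ)/def2-SVP in the gas phase.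

Does a continuum around the molecule move the pass? The barrier, counted from the reactant at its lowest located minimum, moves by 0.1 kcal/mol on the way from the gas phase into the SMD (solvation model based on density) continuum model of acetonitrile, at B3LYP-D3(BJ)/def2-SVP, in electronic energy: the two values count as about the same. The barrier, counted from the reactant at its lowest located minimum, moves by 0.1 kcal/mol on the way from the gas phase into the SMD (solvation model based on density) continuum model of toluene, at B3LYP-D3(BJ)/def2-SVP, in electronic energy: the two values count as about the same.

A sceptic then asks whether one functional can be trusted with the height of the pass. Keeping the structures of the saddle point and of the minima on both sides as B3LYP-D3(BJ)/def2-SVP gave them, the barrier in electronic energy above the reactant at its lowest located minimum in the gas phase is 28.4 kcal/mol at B3LYP-D3(BJ)/def2-SVP, 33.0 kcal/mol at M06-2X/6-311+G(d,p), 30.0 kcal/mol at PBE0-D3(BJ)/def2-SVP, 32.1 kcal/mol at ωB97X-D/6-311+G(d,p) and 32.9 kcal/mol at ωB97M-V/def2-TZVP. The blind forecast of 31.0 kcal/mol for the barrier in electronic energy above the reactant at its lowest located minimum at ωB97M-V/def2-TZVP//B3LYP-D3(BJ)/def2-SVP in the gas phase proved 1.9 kcal/mol too low, which counts as a hit.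

Lengths alone leave open how much bonding remains at the saddle point, so the electrons have to be counted. By bond order is meant the Wiberg bond order in the IAO basis, by charge the IAO charge, at B3LYP-D3(BJ)/def2-SVP. The two bonds in question show a C6-C7 bond order of 0.34 at the transition state and an O9-C5 bond order of 0.52. In the ring the calculation also has a C1-O9 bond order of 1.33 and a C5-C2 bond order of 1.38. Beside them stand a C6-C1 bond order of 1.47 and a C2-C7 bond order of 2.32.

What happens to the charge at the two ends of the breaking bond? The oxygen end has -0.34 e on O9 at the reactant end of the path and -0.40 e on O9 at the transition state. The carbon end has -0.05 e on C5 at the reactant end of the path and -0.12 e on C5 at the transition state.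

How far have the two bonds come? C6-C7 has made 35% of its change in bond order, and O9-C5 has made 45% of its change in bond order. On average the two forming and breaking bonds stand at 40% of their change in bond order. The saddle point has a synchronicity of 0.87 at the transition state. Turning to the motion across the pass, of the stretching of the two forming and breaking bonds in the imaginary mode, C6-C7 makes up 39%, and of the stretching of the two forming and breaking bonds in the imaginary mode, O9-C5 makes up 61%.

Where, then, does this saddle point stand on the path? The blind forecast that the transition state would be central holds: this is a central transition state.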